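The question is what happens to the labelled atoms in `CC(=O)c1cccc([C:6]#[N+:3][S-:5])c1.CO[CH:8]=[CH2:7]>>CO[C@H:8]1[S:5][N:3]=[C:6](c2cccc(C(C)=O)c2)[CH2:7]1`, and what barrier the calculation assigns to this step.

C6 of `CC(=O)c1cccc([C:6]#[N+:3][S-:5])c1` carries a benzene ring, and that ring holds an acetyl group meta to the position bound to C6. Next to C6 stands N3, with a formal positive charge, and at the end of the chain stands S5, with a formal negative charge and no further substituent. In `CO[CH:8]=[CH2:7]`, C8 bears a methoxy group and one hydrogen, while C7 is the unsubstituted methylene end of the carbon-carbon double bond.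

As drawn, from left to right, this step is a 1,3-dipolar cycloaddition of a nitrile sulfide to an alkene.

The reacting atoms are the two ends of each partner: C6 and S5 in the three-atom chain, C7 and C8 in the alkene. Two bonds form. C6-C7 joins the aryl-bearing carbon to the methylene end, and S5-C8 joins the sulfur to the methoxy-bearing carbon. C7-C8 drops to a single bond. C6-N3, drawn as a triple bond in the reactant, is drawn as a double bond in the product. N3 gains no new partner, and the acetyl and methoxy groups take no part in the bond changes as drawn.

The product `CO[C@@H:8]1[CH2:7][C:6](c2cccc(C(C)=O)c2)=[N:3][S:5]1` holds a new five-membered ring containing sulfur and nitrogen, and the formal charges of the reactant are gone. C8 now bears the methoxy group, one hydrogen, S5 and C7, and is a stereocentre as drawn. C6 bears the aryl ring, and C7 is a ring methylene.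

Both barriers are electronic energies in the gas phase, counted from the separated molecules, on geometries from B3LYP-D3(BJ)/def2-SVP. This step's barrier reads 10.7 kcal/mol at B3LYP/def2-SVP and 3.3 kcal/mol at B3LYP-D3(BJ)/def2-SVP, a move by -7.4 kcal/mol. Over 453 steps of the class, computed alike, that change has a median of -9.6 kcal/mol; its middle eight tenths run from -11.5 kcal/mol to -7.5 kcal/mol: this step lies over the upper end of that span. In eight of ten or more of these steps the class's median, added to the barrier at B3LYP/def2-SVP, gave the barrier at B3LYP-D3(BJ)/def2-SVP to within 2.1 kcal/mol: on a next step of the class computed alike allow for that much. On this step itself 10.7 kcal/mol with the median added gives 1.1 kcal/mol, 2.2 kcal/mol from the 3.3 kcal/mol at B3LYP-D3(BJ)/def2-SVP: outside that allowance.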